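The trimethylsilyl member: `Cl[C:2]([CH:3]=[C:7]=[O:6])=[O:9].C[Si](C)(C)[C:4]#[CH:1]>>C[Si](C)(C)[c:4]1[c:7](=[O:6])[cH:3][c:2](Cl)[o:9][cH:1]1`

The chloro member: `Cl[C:2]([CH:3]=[C:7]=[O:6])=[O:9].Cl[C:4]#[CH:1]>>Cl[c:2]1[cH:3][c:7](=[O:6])[c:4](Cl)[cH:1][o:9]1`

The two reactions drawn here belong to one class: read from left to right, each is a [4+2] cycloaddition of an alpha-oxoketene with an alkyne to a 4H-pyran-4-one.

The two structures differ in a single group: the substituent on C4 of the alkyne is a trimethylsilyl group in the trimethylsilyl member and a chlorine atom in the chloro member. The alpha-oxoketene is the same molecule in both members. Its chain starts at C2, which carries a chlorine atom and the carbonyl oxygen O9, and runs through C3, which bears a hydrogen atom, to the ketene carbon C7, which carries O6. The alkyne is terminal: C1 bears a hydrogen atom and C4 bears the varied group. In both members two bonds form, O9-C1 and C7-C4, and no bond breaks as drawn. O9-C2 drops to a single bond, C2-C3 rises to a double bond, C3-C7 drops to a single bond, and the triple bond C1-C4 becomes a double bond. The varied group sits directly on an atom that gains a bond: C4, the new partner of C7. Each product is a six-membered ring with one ring oxygen. The ring runs through O9, C2, C3, C7, C4 and C1, with O6 as the carbonyl oxygen on C7, a chlorine atom on C2 and the varied group on C4.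

No lower barrier is named where the two lie within 1.0 kcal/mol; the zero of both barriers is the separated molecules; all barriers here are electronic energies from one level, B3LYP-D3(BJ)/def2-SVP; the energies in both media rest on the geometries optimised in the gas phase.

In the gas phase one finds a barrier of 12.5 kcal/mol for the trimethylsilyl member and of 20.8 kcal/mol for the chloro member: the trimethylsilyl member has the lower barrier, by 8.3 kcal/mol.

In a conductor-like polarizable continuum model of acetonitrile the barrier is 14.3 kcal/mol for the trimethylsilyl member and 23.3 kcal/mol for the chloro member, a gap of 9.0 kcal/mol with the trimethylsilyl member as the lower.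

Between the gas phase and the conductor-like model of acetonitrile the two barriers move by +1.8 kcal/mol (the trimethylsilyl member) and +2.5 kcal/mol (the chloro member); taken as the chloro member's barrier less the trimethylsilyl member's, the gap is +8.3 kcal/mol in the gas phase and +9.0 kcal/mol in the conductor-like model of acetonitrile, a move of 0.7 kcal/mol.

Among 301 counted pairs that 218 reactions of the class form, a barrier's move has a median size of 2.6 kcal/mol, a gap's move one of 0.4 kcal/mol, and eight of ten gaps move by no more than 0.7 kcal/mol; where the gap is called in the gas phase, in 196 pairs, the order holds in the conductor-like model of acetonitrile in 170, turns in 2 and is too close to call in 24; this pair is among those counted.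

Where a further pair of the class comes in, the gap in the conductor-like model of acetonitrile is usually found within 0.7 kcal/mol of the gap in the gas phase; the barriers themselves move at least twice as far: 2.6 kcal/mol in the median against 0.4 kcal/mol; these numbers are on the change of medium alone, not on how true the continuum model is.

Worked on this pair: a move of 0.7 kcal/mol, within the allowance of 0.7 kcal/mol; the order of the two holds, with the trimethylsilyl member the lower in the gas phase as in the conductor-like model of acetonitrile.

How often such an estimate holds was counted on some computed cases of the class; for further cases it may hold less often.

With the geometries unchanged, a better level, ωB97M-V/def2-TZVP, gives gas-phase barriers of 20.0 kcal/mol for the trimethylsilyl member and 28.5 kcal/mol for the chloro member.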